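Question: for the step `C[C:5]1=[CH:13][CH:12]=[C:1](c2ccoc2)[CH2:6][CH2:8]1.Cl[C:3]#[CH:4]>>C[c:5]1[cH:13][cH:12][c:1](-c2ccoc2)[cH:6][cH:8]1.Cl[CH:3]=[CH2:4]`, how high is the barrier at each of the levels applied to one set of its structures, and how far does the number differ from level to level?

Answer: H6-C4 and H8-C3 have to form, and H6-C6 and C8-H8 have to break. H6 thus passes from C6 to C4, and H8 passes from C8 to C3. C6 and C8 are neighbours in the six-membered ring of C5, C13, C12, C1, C6 and C8. That ring is drawn with the double bonds C5-C13 and C12-C1 and ends as a benzene ring. C5 bears the methyl group, and C1 bears the five-membered ring with its oxygen. On the other partner, C3 bears the chlorine, and C4-C3 is drawn triple on the left and double on the right.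

The step drawn here, read from left to right, is a transfer of two hydrogens from a cyclohexadiene to an alkyne, drawn as one step.

The saddle point and the minima on both sides were optimised at B3LYP-D3(BJ)/def2-SVP, and every other level is a single point on those structures. How high is the saddle point, then, and what does each level make of it? Throughout, unless something else is named, barriers are counted from the separated molecules and given in electronic energy, in the gas phase, at B3LYP-D3(BJ)/def2-SVP. On the optimised structures, the calculation gives a barrier of 21.0 kcal/mol above the separated molecules, in electronic energy at B3LYP-D3(BJ)/def2-SVP in the gas phase. With the dispersion term left off, the same structures give a barrier of 27.3 kcal/mol above the separated molecules, in electronic energy at B3LYP/def2-SVP//B3LYP-D3(BJ)/def2-SVP in the gas phase. A change of functional on the same basis set gives a barrier of 18.9 kcal/mol above the separated molecules, in electronic energy at PBE0-D3(BJ)/def2-SVP//B3LYP-D3(BJ)/def2-SVP in the gas phase. The two remaining levels change the basis set as well as the functional. The first of them gives a barrier of 32.0 kcal/mol above the separated molecules, in electronic energy at ωB97M-V/def2-TZVP//B3LYP-D3(BJ)/def2-SVP in the gas phase. The second comes to a barrier of 30.1 kcal/mol above the separated molecules, in electronic energy at ωB97X-D/def2-TZVP//B3LYP-D3(BJ)/def2-SVP in the gas phase.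

Now the two ends of the step. The optimised minima carry a reaction energy that comes to -56.8 kcal/mol between the separate, relaxed molecules of the two sides, in electronic energy at B3LYP-D3(BJ)/def2-SVP in the gas phase. With the dispersion term left off, the step has a reaction energy that comes to -57.0 kcal/mol between the separate, relaxed molecules of the two sides, in electronic energy at B3LYP/def2-SVP//B3LYP-D3(BJ)/def2-SVP in the gas phase. The change of functional gives a reaction energy that comes to -56.7 kcal/mol between the separate, relaxed molecules of the two sides, in electronic energy at PBE0-D3(BJ)/def2-SVP//B3LYP-D3(BJ)/def2-SVP in the gas phase. The last two levels give a reaction energy that comes to -53.7 kcal/mol between the separate, relaxed molecules of the two sides, in electronic energy at ωB97M-V/def2-TZVP//B3LYP-D3(BJ)/def2-SVP in the gas phase and a reaction energy that comes to -54.5 kcal/mol between the separate, relaxed molecules of the two sides, in electronic energy at ωB97X-D/def2-TZVP//B3LYP-D3(BJ)/def2-SVP in the gas phase.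

What does each change amount to for the barrier, measured against the level of the geometry? The dispersion term comes first: at B3LYP-D3(BJ)/def2-SVP, in electronic energy, the D3(BJ) dispersion term lowers the barrier, counted from the separated molecules, by 6.3 kcal/mol. Next comes the change of functional on the same basis set: from B3LYP-D3(BJ)/def2-SVP to PBE0-D3(BJ)/def2-SVP//B3LYP-D3(BJ)/def2-SVP the barrier, counted from the separated molecules, falls by 2.1 kcal/mol; both barriers are in electronic energy in the gas phase. For the first of the two remaining levels, from B3LYP-D3(BJ)/def2-SVP to ωB97M-V/def2-TZVP//B3LYP-D3(BJ)/def2-SVP the barrier, counted from the separated molecules, rises by 11.0 kcal/mol; both barriers are in electronic energy in the gas phase. And for the second, from B3LYP-D3(BJ)/def2-SVP to ωB97X-D/def2-TZVP//B3LYP-D3(BJ)/def2-SVP the barrier, counted from the separated molecules, rises by 9.1 kcal/mol; both barriers are in electronic energy in the gas phase.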